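`C[C:5]#[N+:3][O-:7].COC(=O)[C:4](Br)=[CH2:1]`

Five atoms make up the ring in which the bonds change: C5, N3 and O7 from one molecule, C4 and C1 from the other. Whole reaction, labelled, for reference: `C[C:5]#[N+:3][O-:7].COC(=O)[C:4](Br)=[CH2:1]>>COC(=O)[C@:4]1(Br)[C:5](C)=[N:3][O:7][CH2:1]1`.

The three-atom unit comes from acetonitrile oxide, `C[C:5]#[N+:3][O-:7]`. Reading it along the chain: C5 carries a methyl group and is triple-bonded to N3, N3 bears the formal positive charge, and O7, attached to N3, bears the formal negative charge. The two-atom unit comes from a methyl acrylate with bromine on its alpha carbon, `COC(=O)[C:4](Br)=[CH2:1]`. C1 is the methylene end of the alkene, with two hydrogens on it. C4 is the substituted alkene carbon, and it carries two groups: the bromine and the methyl ester group, attached through its carbonyl carbon.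

Now the bond changes, all in this one step. C5-C4 forms and O7-C1 forms, and these two new bonds close the ring. C5-N3 drops to a double bond. C4-C1 drops to a single bond. No hydrogen moves, and nothing changes at the bromine or inside the ester group.

The product is `COC(=O)[C@:4]1(Br)[C:5](C)=[N:3][O:7][CH2:1]1`, an isoxazoline, with a five-membered ring and no formal charges left. Going round the ring: O7, N3, C5, C4, C1, back to O7. The methyl group stays on C5, which is now a ring carbon double-bonded to N3. The bromine and the ester group both stay on C4, which ends up as a ring carbon with four non-hydrogen substituents, a stereocentre drawn here as one enantiomer. C1 is now the ring methylene, sitting between C4 and O7.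

A card of this reaction's class is counted over 48 reactions that we have computed ourselves, each with a path that joins its two ends; each is, as drawn, a 1,3-dipolar cycloaddition of a nitrile oxide to an alkene; all of them are computed here along the path that bonds the substituted carbon of the alkene to the carbon end of the dipole, pair a nitrile oxide with a 1,1-disubstituted alkene, and vary in the group on the nitrile oxide's carbon and in the group on the acrylate carbon that bears the ester. A barrier counts from the separated molecules; all energies are electronic, at ωB97M-V/def2-TZVP//B3LYP-D3(BJ)/def2-SVP in the gas phase. On the card the middle eight tenths of the barriers run from 9.2 kcal/mol to 14.7 kcal/mol, around a median of 11.9 kcal/mol. Tried on its own members, each left out in turn, the median of the others misses the calculated barrier by 1.8 kcal/mol on the mean; 58% of these estimates lie within two kcal/mol. The card's estimate for this reaction, made without it, comes to 11.9 kcal/mol. Computed for this reaction itself, the barrier is 11.1 kcal/mol. Against the card's middle eight tenths this barrier lies inside the span. The estimate is 0.8 kcal/mol too high; this miss is smaller than the card's mean error, 1.8 kcal/mol. At the saddle point, C5-C4: between 2.20 Å and 2.29 Å in eight of ten of the card's reactions, 2.24 Å by the card's estimate, 2.25 Å in the calculation; O7-C1: between 2.11 Å and 2.25 Å in eight of ten of the card's reactions, 2.20 Å by the card's estimate, 2.11 Å in the calculation. The saddle point is early, judged by how far the bond changes have come.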